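Exam question: trace the step `COC(=O)C[N+:6](=[CH2:8])[O-:1].C/[CH:2]=[CH:7]\OC(F)(F)F>>COC(=O)C[N:6]1[CH2:8][C@@H:2](C)[C@@H:7](OC(F)(F)F)[O:1]1` from the reactant end to the product end, and state where its transition state lies, how high its barrier is and what its reaction energy comes to.

Answer: two bonds form, C8-C2 and O1-C7. C8 is the methylene carbon on N6, and O1 is the oxygen on N6. N6 also bears the side chain with the ester group, and in the drawing it carries the positive formal charge while O1 carries the negative one. C2 and C7 are the two carbons of the alkene: C2 bears the methyl group, C7 the trifluoromethoxy group. The new bonds C8-C2 and O1-C7 close a ring of five atoms, made up of N6, C8, C2, C7 and O1. In the same step C8-N6 drops to a single bond, and C2-C7 drops to a single bond. In the drawn product the ring keeps the methyl group on C2, the trifluoromethoxy group on C7 and the ester side chain on N6.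

The step drawn here, read from left to right, is a 1,3-dipolar cycloaddition of a nitrone to an alkene.

The path in question runs through the endo transition state, with methyl as the reference group, and there the reacting atoms form a ring of five atoms. Two conventions are needed to read this path. Throughout, the setting, unless another is named: electronic energy, B3LYP-D3(BJ)/def2-SVP, the gas phase, with a barrier measured from the complex of the two partners. Further, by bond order is meant the Wiberg bond order in the IAO basis, by charge the IAO charge.

The atoms to look at are C8 and C2 on one side, O1 and C7 on the other. 4% into the stretch of the path in which the bonds change, the electronic energy at B3LYP-D3(BJ)/def2-SVP in the gas phase stands at 9.1 kcal/mol above the complex of the two partners; C8-C2 is 2.70 Å long (bond order 0.06), O1-C7 is 2.51 Å long (0.07).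

Where does the transition state lie? The transition state comes at 42% of the stretch of the path in which the bonds change.

How long are C8-C2 and O1-C7 at that point? 42% into the stretch of the path in which the bonds change, the electronic energy at B3LYP-D3(BJ)/def2-SVP in the gas phase stands at 17.5 kcal/mol above the complex of the two partners; C8-C2 is 2.18 Å long (bond order 0.39), O1-C7 is 2.15 Å long (0.32).

How far along their way do the two forming bonds stand there? Early or late is judged here by the bond orders: on average the two forming bonds have come 35% of their way at the transition state (early under 40%, late over 60%), which makes it early; the place on the way, in per cent of the stretch, is a second measure.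

How high is the barrier at the transition state? The calculation gives a barrier that comes to 17.5 kcal/mol in electronic energy above the complex of the two partners at B3LYP-D3(BJ)/def2-SVP in the gas phase. Beside it stands a barrier that comes to 20.9 kcal/mol in electronic energy above the complex of the two partners at ωB97M-V/def2-TZVP//B3LYP-D3(BJ)/def2-SVP in the gas phase. The path runs in one stage.

The same two pairs of atoms, C8 with C2 and O1 with C7, are the ones to read again. 99% into the stretch of the path in which the bonds change, the electronic energy at B3LYP-D3(BJ)/def2-SVP in the gas phase stands at 21.9 kcal/mol below the complex of the two partners; C8-C2 is 1.58 Å long (bond order 0.96), O1-C7 is 1.49 Å long (0.94). At 99% of that stretch the path is not yet at its end: the energy there lies 7.3 kcal/mol above the minimum at the product end of the path. For the step as a whole the calculation gives a -29.2 kcal/mol reaction energy in electronic energy between the minima at the two ends of the path at B3LYP-D3(BJ)/def2-SVP in the gas phase.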